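How high is the barrier of the step that joins a diazo compound and an alkene into a ring, and how does that number vary with the kind of energy and the level of theory?

In the diazo compound `COC(=O)[CH:1]=[N+:7]=[N-:9]` the methyl ester group sits on C1, which is bonded to N7, and N9 stands at the end of the chain. In the alkene `CCS[CH:6]=[CH2:2]` the ethylthio group sits on C6 through its sulfur, and C2 is the methylene end. The step as drawn is `COC(=O)[CH:1]=[N+:7]=[N-:9].CCS[CH:6]=[CH2:2]>>CCS[C@H:6]1[N:9]=[N:7][C@@H:1](C(=O)OC)[CH2:2]1`.

The step drawn here, read from left to right, is a 1,3-dipolar cycloaddition of a diazo compound to an alkene.

C1-C2 forms and N9-C6 forms, and a five-membered ring closes. C2-C6 drops to a single bond, and so does C1-N7. In the product, N7 and N9 stand in the ring, joined by a double bond.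

The sulfur on C6 should lower the barrier relative to an unactivated alkene. The forecaster reasoned that conjugation of the ester with the diazo carbon should ease the approach. The forecaster judged that the two partners were not strongly matched electronically, and it expected the saddle point to stay above the reactants. The forecaster reasoned that trading two pi bonds for two sigma bonds should make the step strongly downhill. It expected the charge-separated diazo unit to relax into a comfortable cyclic azo linkage. Loss of conjugation between ester and dipole should temper this, and the new ring should temper it too.

Now for the numbers: unless something else is named, barriers are counted from the separated molecules and given in electronic energy, in the gas phase, at ωB97M-V/def2-TZVP//B3LYP-D3(BJ)/def2-SVP. The calculation arrives at a 21.9 kcal/mol barrier above the separated molecules, in electronic energy at ωB97M-V/def2-TZVP//B3LYP-D3(BJ)/def2-SVP in the gas phase.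

The blind forecast of 17.0 kcal/mol for the barrier in electronic energy above the separated molecules at ωB97M-V/def2-TZVP//B3LYP-D3(BJ)/def2-SVP in the gas phase proved 4.9 kcal/mol too low.

With zero-point energy, the saddle point stands at a 23.3 kcal/mol barrier above the separated molecules, in electronic energy with zero-point energy at ωB97M-V/def2-TZVP//B3LYP-D3(BJ)/def2-SVP in the gas phase. Enthalpy comes next, with a 22.8 kcal/mol barrier above the separated molecules, in enthalpy at ωB97M-V/def2-TZVP//B3LYP-D3(BJ)/def2-SVP in the gas phase. Free energy in the harmonic treatment brings a 35.9 kcal/mol barrier above the separated molecules, in free energy (harmonic, 1 atm) at ωB97M-V/def2-TZVP//B3LYP-D3(BJ)/def2-SVP in the gas phase.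

The treatment of low modes after Grimme places each vibration's entropy between that of a harmonic oscillator and that of a free rotor, nearer the rotor the softer the vibration, and it leaves zero-point energy and enthalpy harmonic. That treatment yields a 37.0 kcal/mol barrier above the separated molecules, in free energy (low modes after Grimme, 1 atm) at ωB97M-V/def2-TZVP//B3LYP-D3(BJ)/def2-SVP in the gas phase.

The standard state comes last. Harmonic vibrations at this other standard state give a 34.0 kcal/mol barrier above the separated molecules, in free energy (harmonic, 1 M) at ωB97M-V/def2-TZVP//B3LYP-D3(BJ)/def2-SVP in the gas phase. Low modes after Grimme at the same standard state give a 35.1 kcal/mol barrier above the separated molecules, in free energy (low modes after Grimme, 1 M) at ωB97M-V/def2-TZVP//B3LYP-D3(BJ)/def2-SVP in the gas phase.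

The structures can also stay as they are while the level of theory changes. Keeping the structures of the saddle point and of the minima on both sides as B3LYP-D3(BJ)/def2-SVP gave them, the barrier in electronic energy above the separated molecules in the gas phase is 16.0 kcal/mol at B3LYP-D3(BJ)/def2-SVP, 21.4 kcal/mol at M06-2X/6-311+G(d,p), 18.7 kcal/mol at PBE0-D3(BJ)/def2-TZVP and 21.9 kcal/mol at ωB97M-V/def2-TZVP.

In electronic energy in the gas phase, the change from B3LYP-D3(BJ)/def2-SVP to M06-2X/6-311+G(d,p)//B3LYP-D3(BJ)/def2-SVP raises the barrier, counted from the separated molecules, by 5.4 kcal/mol. Likewise, in electronic energy in the gas phase, the change from B3LYP-D3(BJ)/def2-SVP to PBE0-D3(BJ)/def2-TZVP//B3LYP-D3(BJ)/def2-SVP raises the barrier, counted from the separated molecules, by 2.7 kcal/mol.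

Where the step leads remains. The path ends with a reaction energy of -26.0 kcal/mol between the minima at the two ends of the path, in electronic energy at ωB97M-V/def2-TZVP//B3LYP-D3(BJ)/def2-SVP in the gas phase. The geometry's own level shows a reaction energy of -18.3 kcal/mol between the minima at the two ends of the path, in electronic energy at B3LYP-D3(BJ)/def2-SVP in the gas phase. The relaxed partners and product show a reaction energy of -31.5 kcal/mol between the separate, relaxed molecules of the two sides, in electronic energy at ωB97M-V/def2-TZVP//B3LYP-D3(BJ)/def2-SVP in the gas phase. On the energy of the overall change: the blind forecast of -38.0 kcal/mol for the reaction energy in electronic energy between the separate, relaxed molecules of the two sides at ωB97M-V/def2-TZVP//B3LYP-D3(BJ)/def2-SVP in the gas phase proved 6.5 kcal/mol too low.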